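Before any number is trusted, what do the drawn structures say? The reactant is `CCO[C:2]([CH2:6][CH2:7][CH:5]=[CH2:8])=[CH2:3]`. C2 carries the ethoxy group and is doubly bonded to the methylene end C3. C2 is also joined to the methylene C6, which is joined to the methylene C7, and C7 leads on to C5, doubly bonded to the terminal methylene C8. Apart from the ethoxy group on C2, the reacting carbons bear hydrogen alone.

Which bonds have to change? The whole step is `CCO[C:2]([CH2:6][CH2:7][CH:5]=[CH2:8])=[CH2:3]>>CCO[C:2](=[CH2:6])[CH2:3][CH2:8][CH:5]=[CH2:7]`. C8-C3 forms. C7-C6 breaks. C5-C7 rises to a double bond and C6-C2 rises to a double bond. C8-C5 drops to a single bond and C2-C3 drops to a single bond. Written without labels, the product is `C=CCCC(=C)OCC`, the same string as the reactant: the ethoxy group still sits on C2, and only the roles of the carbons have been exchanged.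

What holds the six carbons at the saddle point? In the optimised structure the reacting atoms form a ring of six atoms, in a chair shape. The saddle point and the minima on both sides of it were optimised at B3LYP-D3(BJ)/def2-SVP in the gas phase, and every other level enters as a single point on those geometries.

A sceptic now asks how high the barrier is, and at once has to ask a second thing: high by which reckoning? The convention has to be fixed beforehand: unless something else is named, an energy here is an electronic energy at B3LYP-D3(BJ)/def2-SVP in the gas phase, and a barrier is counted from the reactant at its lowest located minimum.

How much of a quoted barrier belongs to the level that is quoted with it? The way to find out is to leave the geometry's own level, one level at a time. For the first of the three, set against B3LYP-D3(BJ)/def2-SVP, M06-2X/6-311+G(d,p)//B3LYP-D3(BJ)/def2-SVP raises the barrier, counted from the reactant at its lowest located minimum, by 2.6 kcal/mol, both in electronic energy in the gas phase. What does the next level do to the same saddle point? Here, set against B3LYP-D3(BJ)/def2-SVP, ωB97M-V/def2-TZVP//B3LYP-D3(BJ)/def2-SVP raises the barrier, counted from the reactant at its lowest located minimum, by 5.2 kcal/mol, both in electronic energy in the gas phase. And the third? In that case, set against B3LYP-D3(BJ)/def2-SVP, ωB97X-D/def2-SVP//B3LYP-D3(BJ)/def2-SVP raises the barrier, counted from the reactant at its lowest located minimum, by 5.1 kcal/mol, both in electronic energy in the gas phase.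

With the shifts known, what are the barriers themselves, in the same order of levels? According to the calculation, the barrier in electronic energy above the reactant at its lowest located minimum in the gas phase, always with the saddle point and the minima on both sides as optimised at B3LYP-D3(BJ)/def2-SVP, comes to 35.8 kcal/mol at B3LYP-D3(BJ)/def2-SVP, 38.4 kcal/mol at M06-2X/6-311+G(d,p), 41.0 kcal/mol at ωB97M-V/def2-TZVP and 41.0 kcal/mol at ωB97X-D/def2-SVP.

One question is left: reactant and product are drawn alike, so what lies between the two sides in energy? The geometry's own level yields a reaction energy in electronic energy between the separate, relaxed molecules of the two sides at B3LYP-D3(BJ)/def2-SVP in the gas phase that comes to -0.2 kcal/mol. The first single point brings a reaction energy in electronic energy between the separate, relaxed molecules of the two sides at M06-2X/6-311+G(d,p)//B3LYP-D3(BJ)/def2-SVP in the gas phase that comes to -0.1 kcal/mol. Next comes a reaction energy in electronic energy between the separate, relaxed molecules of the two sides at ωB97M-V/def2-TZVP//B3LYP-D3(BJ)/def2-SVP in the gas phase that comes to -0.1 kcal/mol. The remaining single point has a reaction energy in electronic energy between the separate, relaxed molecules of the two sides at ωB97X-D/def2-SVP//B3LYP-D3(BJ)/def2-SVP in the gas phase that comes to -0.2 kcal/mol.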